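At the reactant end of the path two separate molecules lie side by side in a complex, with every bond still as drawn. One partner is `CC[C:5]#[N+:9][O-:8]`, in which an ethyl group is attached to C5, C5 is joined to N9 by a triple bond, and N9 carries a formal positive charge next to the formally negative O8. The other partner is `CN(C)/[CH:3]=[CH:2]/C=O`, in which C3 bears the dimethylamino group, C2 bears the formyl group, and the two carbons are joined by a double bond. The product is `CC[C:5]1=[N:9][O:8][C@H:3](N(C)C)[C@H:2]1C=O`, a ring of five atoms made up of C5, N9, O8, C3 and C2. Reading the two ends against each other gives the list of changes. C5-C2 forms and O8-C3 forms, and these two new bonds close the ring. C5-N9 drops to a double bond, and C2-C3 drops to a single bond. The ethyl, dimethylamino and formyl groups keep their places on C5, C3 and C2. At the transition state the reacting atoms form a ring of five atoms, with the carbonyl of the formyl group turned s-trans to the reacting C2-C3 double bond.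

Three questions remain open once the structures have been read. Where on the path does the energy reach its top? How high is that top? Do the two new bonds close in step, or one after the other?

Two conventions are needed to follow the path. For the extent of bonding, the bond orders are of Wiberg's kind, in the IAO basis. For the energies, the level is B3LYP-D3(BJ)/def2-SVP in the gas phase and the energies are given in electronic energy, unless something else is named; a barrier is counted from the complex of the two partners.

The place to look on the way up is the pair of gaps between the partners, from C5 to C2 and from O8 to C3. There, 25% into the stretch of the path in which the bonds change, the electronic energy at B3LYP-D3(BJ)/def2-SVP in the gas phase stands at 16.3 kcal/mol above the complex of the two partners; C5-C2 is 2.20 Å long (bond order 0.25), O8-C3 is 2.45 Å long (0.14).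

The location of the top comes next: the transition state lies at 31% of the stretch of the path in which the bonds change. Its height is given by the calculation as a barrier in electronic energy above the complex of the two partners at B3LYP-D3(BJ)/def2-SVP in the gas phase that comes to 16.7 kcal/mol. A single-point energy on the same geometries yields a barrier in electronic energy above the complex of the two partners at ωB97M-V/def2-TZVP//B3LYP-D3(BJ)/def2-SVP in the gas phase that comes to 18.1 kcal/mol.

Beyond the top the same two contacts remain the things to watch, now on the product side of the path, where the energy is to be read against the starting complex and each contact against the length of an ordinary single bond. In the computed structures, 74% into the stretch of the path in which the bonds change, the electronic energy at B3LYP-D3(BJ)/def2-SVP in the gas phase stands at 2.2 kcal/mol below the complex of the two partners; C5-C2 is 1.58 Å long (bond order 0.89), O8-C3 is 1.98 Å long (0.50).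

What remains is the sequence of the two ring-closing bonds, which is judged over the whole stretch and not at any one point. On this the calculation is definite: along the path O8-C3 lags behind C5-C2.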